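`COc1cccc([N+:6]([CH-:4][C:8](C)=[CH2:2])=[CH2:1])c1`

What are the molecules on the two sides of this step, and which bonds between its labelled atoms change? On N6 of `COc1cccc([N+:6]([CH-:4][C:8](C)=[CH2:2])=[CH2:1])c1>>COc1cccc([N:6]2[CH:4]=[C:8](C)[CH2:2][CH2:1]2)c1` sit a phenyl ring with a methoxy group meta to the nitrogen, the methylene end C1, and C4, which carries one hydrogen and stands next to C8. C8 bears a methyl group and the second methylene end, C2. As drawn, from left to right, this step is a 1,5-electrocyclisation of a C-vinyl azomethine ylide. The left side is one open-chain molecule with two formal charges, positive on N6 and negative on C4. In that chain N6 is doubly bonded to C1 and C8 is doubly bonded to C2. The right side carries no formal charge. It holds a five-membered ring of one nitrogen and four carbons. The new bond on the product side is C1-C2, and it closes the ring through N6, C1, C2, C8 and C4. No pair of bonded atoms comes apart as drawn. N6-C1 drops to a single bond, C8-C2 drops to a single bond, and C4-C8 rises to a double bond. C1 and C2 are ring methylene groups on the product side, and the methyl group stands on a carbon of the ring double bond. Each reaction energy is taken between the reactant and the product, each at its lowest located minimum; all energies are electronic energies in the gas phase; the geometries come from B3LYP-D3(BJ)/def2-SVP and stay the same at both levels. This step's reaction energy reads -45.9 kcal/mol at B3LYP-D3(BJ)/def2-SVP and -41.9 kcal/mol at B3LYP-D3(BJ)/def2-TZVP; the shift is +4.0 kcal/mol. In this class, with 124 steps counted, the shift has a median of +2.9 kcal/mol, eight of ten from +2.3 kcal/mol to +3.9 kcal/mol; this step is among those counted and lies over that span. As to a further step of the class, the estimate of the reaction energy at B3LYP-D3(BJ)/def2-TZVP is the value at B3LYP-D3(BJ)/def2-SVP plus 2.9 kcal/mol, give or take 1.0 kcal/mol, as far as that span reaches from the median; the margin is on the shift between the two levels alone, not on how accurate either level is. Applied to this step, the rule turns -45.9 kcal/mol into -43.0 kcal/mol (plus 2.9 kcal/mol); at B3LYP-D3(BJ)/def2-TZVP the calculation gives -41.9 kcal/mol; the two values lie 1.1 kcal/mol apart, outside the margin.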